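`FC(F)(F)[C:1]([CH:8]=[C:2]=[O:10])=[O:7].C1C[C:3](=[O:5])C1`

I start with what stays the same. Both reactions use the same partner, the four-membered ring ketone `[O:5]=[C:3]1CCC1`, with C3 as its carbonyl carbon and O5 as its oxygen. Both acyl partners also share one skeleton: C1 carries O7 and C8, and C8 is joined to C2, which carries O10.

I write one reaction out in full: `FC(F)(F)[C:1]([CH:8]=[C:2]=[O:10])=[O:7].C1C[C:3](=[O:5])C1>>FC(F)(F)[C:1]1=[CH:8][C:2](=[O:10])[O:5][C:3]2(CCC2)[O:7]1`.

Two bonds form, O7-C3 and C2-O5. A new six-membered ring closes through C1, C8, C2, O5, C3 and O7, and C3 ends up in both rings. C1-C8 rises to a double bond. O7-C1 drops to a single bond, C8-C2 drops to a single bond, and C3-O5 drops to a single bond.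

Now the one change. The group on C1 is trifluoromethyl in `[O:10]=[C:2]=[CH:8][C:1](=[O:7])C(F)(F)F` and bromo in `[O:10]=[C:2]=[CH:8][C:1](=[O:7])Br`. C1 forms neither new bond. It sits next to O7, one end of O7-C3.

What does this swap do to the barrier? What does it do at the transition state?

I need energies now. Unless something else is named, an energy here is an electronic energy at ωB97M-V/def2-TZVP on geometries from B3LYP-D3(BJ)/def2-SVP in the gas phase, and a barrier is counted from the separated molecules. In the calculation, going from the trifluoromethyl member to the bromo member raises the barrier in electronic energy above the separated molecules at ωB97M-V/def2-TZVP//B3LYP-D3(BJ)/def2-SVP in the gas phase by 2.4 kcal/mol, from 0.5 kcal/mol to 2.9 kcal/mol.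

On to the two transition states. By bond order is meant the Wiberg bond order in the IAO basis, by charge the IAO charge, at B3LYP-D3(BJ)/def2-SVP. The transition state is early in both members.

I begin with the new bond beside the change, O7-C3. The share of its change in bond order that O7-C3 has made at the transition state of the bromo member, 19%, is larger than that at the transition state of the trifluoromethyl member, 13%.

Then the other new bond, C2-O5, at the opposite end of the skeleton. The share of its change in bond order that C2-O5 has made at the transition state of the bromo member, 53%, is larger than that at the transition state of the trifluoromethyl member, 38%.

Which bond is further along within each member? At the transition state of the trifluoromethyl member, O7-C3 is less advanced than C2-O5, and at the transition state of the bromo member, O7-C3 is less advanced than C2-O5.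

Next I look at the two oxygens that are binding. The charge on O7 at the transition state of the bromo member, -0.42 e, is more positive than that at the transition state of the trifluoromethyl member, -0.45 e. Then the ketone oxygen: the charge on O5 at the transition state of the trifluoromethyl member, -0.33 e, is more negative than that at the transition state of the bromo member, -0.30 e.

And the two carbons that receive them? The two members are about the same in the charge on C2 and the charge on C3, all at the transition state.

Where does the step end? The reaction energy in electronic energy between the separate, relaxed molecules of the two sides at ωB97M-V/def2-TZVP//B3LYP-D3(BJ)/def2-SVP in the gas phase for the bromo member, -19.4 kcal/mol, is higher than that for the trifluoromethyl member, -29.1 kcal/mol.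

I take one more energy comparison before returning to the bonds. The barrier in electronic energy above the separated molecules at B3LYP-D3(BJ)/def2-SVP in the gas phase for the trifluoromethyl member, -4.7 kcal/mol, is lower than that for the bromo member, -0.8 kcal/mol.

Does the share of change in C2-O5 go along with the barrier here?

In this pair the lower barrier in electronic energy above the separated molecules at ωB97M-V/def2-TZVP//B3LYP-D3(BJ)/def2-SVP in the gas phase goes with the smaller share of its change in bond order that C2-O5 has made at the transition state.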